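Start with what is drawn. The aldehyde `[O:4]=[CH:3]Cc1c(F)c(F)c(F)c(F)c1F` has its carbonyl carbon C3 tied through one methylene to a pentafluorophenyl ring. The diene `[CH2:8]=[CH:9][CH:6]=[CH2:7]` has plain methylene ends, C8 and C7. That pair makes the hydrogen member: `[CH2:8]=[CH:9][CH:6]=[CH2:7].Fc1c(F)c(F)c(C[CH:3]=[O:4])c(F)c1F>>Fc1c(F)c(F)c(C[C@@H:3]2[CH2:8][CH:9]=[CH:6][CH2:7][O:4]2)c(F)c1F`. The new bonds C8-C3 and C7-O4 form, C3-O4, C8-C9 and C6-C7 drop to single bonds, C9-C6 rises to a double bond, and a six-membered ring with one oxygen in it closes. The nitro member changes one group: the diene `[CH2:8]=[CH:9]/[CH:6]=[CH:7]/[N+](=O)[O-]` carries a nitro group on C7 in place of a hydrogen, as in `O=[N+]([O-])/[CH:7]=[CH:6]/[CH:9]=[CH2:8].Fc1c(F)c(F)c(C[CH:3]=[O:4])c(F)c1F>>O=[N+]([O-])[C@H:7]1[CH:6]=[CH:9][CH2:8][C@@H:3](Cc2c(F)c(F)c(F)c(F)c2F)[O:4]1`. The change sits directly on an atom that gains a bond.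

The forecaster reasoned that the diene should donate and the aldehyde carbonyl should accept. A nitro group on C7 would pull electron density out of the diene and make it a poorer donor. Both new bonds would then join atoms of like polarity. The forecaster concluded that the hydrogen member would have the lower barrier and guessed a size for the gap.

What follows is electronic energy at ωB97M-V/def2-TZVP on geometries from B3LYP-D3(BJ)/def2-SVP in the gas phase, with each barrier counted from the separated molecules, wherever nothing else is named. The blind forecast that the hydrogen member would have the lower barrier holds: the barrier in electronic energy above the separated molecules at ωB97M-V/def2-TZVP//B3LYP-D3(BJ)/def2-SVP in the gas phase for the nitro member, 25.9 kcal/mol, is higher than that for the hydrogen member, 24.1 kcal/mol. On the gap itself, the blind forecast of 5.0 kcal/mol for the gap by which the hydrogen member would lie below the other, both barriers taken in electronic energy above the separated molecules at ωB97M-V/def2-TZVP//B3LYP-D3(BJ)/def2-SVP in the gas phase, came out 3.2 kcal/mol too large. Read as a single change on C7, the barrier in electronic energy above the separated molecules at ωB97M-V/def2-TZVP//B3LYP-D3(BJ)/def2-SVP in the gas phase of the nitro member lies 1.8 kcal/mol above that of the hydrogen member.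

Now the transition states. Bond orders are Wiberg bond orders in the IAO basis and charges are IAO charges, at B3LYP-D3(BJ)/def2-SVP. In both members the reacting atoms form a ring of six atoms in an endo arrangement, and the transition state is central in both members. The two new bonds, C7-O4 and C8-C3, are the place to look: the two members are about the same in the share of its change in bond order that C8-C3 has made, the share of its change in bond order that C7-O4 has made, the charge on C3 and the charge on O4, all at the transition state. Within the nitro member, at the transition state of the nitro member, C8-C3 is further along than C7-O4.

The atom that carries the change comes next: the charge on C7 at the transition state of the hydrogen member, -0.12 e, is more negative than that at the transition state of the nitro member, 0.04 e. At the other end of the diene, the calculation has C8 with a charge of -0.29 e at the transition state of the hydrogen member and C8 with a charge of -0.27 e at the transition state of the nitro member.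

The step ends in the ring products, and for these the reaction energy in electronic energy between the separate, relaxed molecules of the two sides at ωB97M-V/def2-TZVP//B3LYP-D3(BJ)/def2-SVP in the gas phase for the hydrogen member, -29.1 kcal/mol, and that for the nitro member, -30.1 kcal/mol, are about the same. Last comes the pair of barriers on the footing of the geometries themselves: the barrier in electronic energy above the separated molecules at B3LYP-D3(BJ)/def2-SVP in the gas phase for the nitro member, 19.0 kcal/mol, is higher than that for the hydrogen member, 17.3 kcal/mol.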